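In `[H]/N=[CH:9]/[CH2:2][NH:3][NH:7]C>>[NH:3]=[CH2:2].[H]/N=[CH:9]/[NH:7]C` the bond to be made is N7-C9. The bonds to be broken are C2-C9 and N3-N7. The steps of one class all share one pattern of changing bonds between the same elements; in this step a carbon-nitrogen bond forms, a carbon-carbon bond breaks, a nitrogen-nitrogen bond breaks and a carbon-nitrogen single bond becomes a double bond; the members are steps that start from one molecule, taken from a public data set and computed anew. Membership goes by the changing bonds and by which of them share an atom, not by what else the molecule bears; the largest member has 9 non-hydrogen atoms.

What is the starting molecule? The reactant `[H]/N=[CH:9]/[CH2:2][NH:3][NH:7]C` is one open chain. The imine carbon C9 bears one hydrogen and a double bond to a nitrogen that carries a hydrogen of its own. C9 is joined to the methylene carbon C2, C2 to N3, and N3 to N7. N3 and N7 each bear one hydrogen and form a hydrazine link, and N7 also bears a methyl group.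

What happens at these atoms? N7-C9 forms. C2-C9 breaks, and N3-N7 breaks. C2-N3 rises to a double bond. At the saddle point the reacting atoms C2, N3, N7 and C9 form a ring of four atoms.

What comes out? Two molecules leave the step. One is the imine `[CH2:2]=[NH:3]`, in which C2 bears two hydrogens and a double bond to N3, and N3 bears one hydrogen. The other is the amidine `[H]/N=[CH:9]/[NH:7]C`, in which C9 bears a new single bond to N7 as well as its hydrogen and its double bond to nitrogen, and N7 bears the methyl group and one hydrogen.

Geometries from B3LYP-D3(BJ)/def2-SVP; on them electronic energies in the gas phase, barriers from the minimum at the reactant end of the path.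

This step's barrier is 63.4 kcal/mol at B3LYP/def2-SVP and 62.7 kcal/mol at B3LYP-D3(BJ)/def2-SVP: it moves by -0.7 kcal/mol. Over 57 steps of the class, computed alike, that change has a median of -0.7 kcal/mol; its middle eight tenths run from -1.4 kcal/mol to -0.1 kcal/mol: this step lies inside that span. For a next step computed alike expect the barrier at B3LYP-D3(BJ)/def2-SVP within 0.7 kcal/mol of its barrier at B3LYP/def2-SVP plus the class's median: eight of ten or more of the counted steps lay inside. Left as it stands, this step's 63.4 kcal/mol at B3LYP/def2-SVP lies 0.7 kcal/mol from its barrier at B3LYP-D3(BJ)/def2-SVP; the class's median added gives a sum of 62.7 kcal/mol, 0.0 kcal/mol away: within the allowance. This step is one of the 57 steps counted.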